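Start with the ether as drawn, `CC[C:9]([CH2:4][O:6][CH:3]=[CH2:7])=[CH2:2]`. The one group of note is the ethyl group, and it sits on C9, the inner carbon of the allyl part. C9 has a double bond out to the methylene end C2 and a single bond to C4, and C4 is the methylene that holds the oxygen O6. On the far side of O6 stands the vinyl group, with C3 next to the oxygen and C7 as its methylene end. C2, C3, C4 and C7 carry nothing but hydrogen.

The drawing also gives the change, `CC[C:9]([CH2:4][O:6][CH:3]=[CH2:7])=[CH2:2]>>CC[C:9](=[CH2:4])[CH2:2][CH2:7][CH:3]=[O:6]`. C7-C2 forms and O6-C4 breaks. C3-O6 rises to a double bond, C4-C9 rises to a double bond, C7-C3 drops to a single bond and C9-C2 drops to a single bond. The product, `[CH2:4]=[C:9](CC)[CH2:2][CH2:7][CH:3]=[O:6]`, is an aldehyde that keeps the ethyl group on C9.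

This is a Claisen rearrangement, and the fork lies in shape alone. Both paths make and break the same bonds through a ring of six atoms at the transition state. One path goes by the name chair, the other by the name boat.

From the structures alone, the forecaster expected that the chair path would have the lower barrier. The forecaster reasoned that a chair would keep the two partial bonds staggered. It reasoned that a boat would bring C3 and C9 over one another, and that the hydrogen on C3 and the ethyl group on C9 would be pushed toward each other. The forecaster thought that the ethyl group would trouble the boat and leave the chair alone. The forecaster reasoned that this group would enlarge the gap, and it guessed a figure for that gap.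

What follows is electronic energy at ωB97M-V/def2-TZVP on geometries from B3LYP-D3(BJ)/def2-SVP in the gas phase wherever nothing else is named, with each barrier counted from the reactant at its lowest located minimum. On the barriers themselves, the blind forecast that the chair path would have the lower barrier holds: the barrier in electronic energy above the reactant at its lowest located minimum at ωB97M-V/def2-TZVP//B3LYP-D3(BJ)/def2-SVP in the gas phase on the chair path, 34.1 kcal/mol, is lower than that on the boat path, 37.4 kcal/mol. For the size of the gap, the blind forecast of 6.0 kcal/mol for the gap by which the chair path would lie below the other, both barriers taken in electronic energy above the reactant at its lowest located minimum at ωB97M-V/def2-TZVP//B3LYP-D3(BJ)/def2-SVP in the gas phase, came out 2.7 kcal/mol too large. The barrier in electronic energy above the reactant at its lowest located minimum at ωB97M-V/def2-TZVP//B3LYP-D3(BJ)/def2-SVP in the gas phase of the chair path lies 3.3 kcal/mol below that of the boat path. On these barriers, the chair path is favoured over the boat path, of the paths computed.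

Both paths end in the same drawn aldehyde, and the reaction energy in electronic energy between the separate, relaxed molecules of the two sides at ωB97M-V/def2-TZVP//B3LYP-D3(BJ)/def2-SVP in the gas phase on the boat path, -16.6 kcal/mol, and that on the chair path, -16.4 kcal/mol, are about the same. The same two transition states also carry a second pair of barriers: the barrier in electronic energy above the reactant at its lowest located minimum at B3LYP-D3(BJ)/def2-SVP in the gas phase on the boat path, 32.2 kcal/mol, is higher than that on the chair path, 29.2 kcal/mol.

Now to the transition states themselves. The bond orders are of Wiberg's kind, in the IAO basis, at B3LYP-D3(BJ)/def2-SVP. The transition state is central in both paths. The chair structure has C7-C2 at 2.34 Å and O6-C4 at 1.93 Å at the chair transition state, and O6-C4 is further along than C7-C2 at the chair transition state. The boat structure has C7-C2 at 2.40 Å and O6-C4 at 1.94 Å at the boat transition state, and at the boat transition state, O6-C4 is further along than C7-C2. The two paths are about the same in the O6-C4 distance, the share of its change in bond order that C7-C2 has made and the share of its change in bond order that O6-C4 has made, all at the transition state. For the new carbon-carbon bond, C7-C2 at the boat transition state, 2.40 Å, is longer than that bond at the chair transition state, 2.34 Å.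

Does the C7-C2 distance at the transition state go along with the barrier here?

In this pair the lower barrier in electronic energy above the reactant at its lowest located minimum at ωB97M-V/def2-TZVP//B3LYP-D3(BJ)/def2-SVP in the gas phase goes with the shorter C7-C2 distance at the transition state.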